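Student: How high is the barrier when the methoxy oxygen and a hydroxyl oxygen swap places between two neighbouring carbons, and what does the saddle point look like?

Tutor: Let us begin with what the forecaster could see, and what not. It saw the drawn reactant `C[O:1][C@H:5](C)[C:3](C)(O)[OH:2]` and the drawn product `C[O:1][C@:3](C)(O)[C@H:5](C)[OH:2]`, the list of bonds that change, and the method that was going to be used. It saw no energy, no distance and no bond order. From the drawings anyone can read the following. In the reactant O1 carries a methyl group and is bonded to C5, which also bears a hydrogen and a methyl group. C3 is the neighbour of C5 and bears a methyl group and two hydroxyl groups, one of them with O2. Between the two drawings C3-O1 forms and C5-O2 forms, while C3-O2 breaks and C5-O1 breaks. The four reacting atoms make a ring of four at the transition state, and the product is one molecule.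

Now the reasoning. The forecaster pictured both oxygens bridging the two carbons at once. It reasoned that no fragment leaves, so the whole cost should come from stretching two carbon-oxygen bonds while the new ones would be only partly made. The forecaster judged the bonding in such a four-centre arrangement to be poor, and it expected a very high barrier for that reason. The forecaster thought that the methyl and the second hydroxyl on C3 could help somewhat with positive character building there. To the forecaster the reactant and the product should be of very similar stability, so it expected a central transition state. It therefore expected the breaking C5-O1 and the forming C5-O2 to be stretched to nearly the same length.

Then the calculation, geometry first. The saddle point has C3-O1 at 2.09 Å and C5-O2 at 1.96 Å and C3-O2 at 2.08 Å and C5-O1 at 1.96 Å at the transition state. For what follows, the bond orders are of Wiberg's kind, in the IAO basis and the charges are IAO charges, at B3LYP-D3(BJ)/def2-SVP on the data set's geometries. On the pair at C5: C5-O1 stands at 63% of its change in bond order at the transition state, and C5-O2 stands at 39% of its change in bond order. On the pair at C3: C3-O2 stands at 74% of its change in bond order, and C3-O1 stands at 25% of its change in bond order. Over the whole ring, the four forming and breaking bonds have made 50% of their change in bond order on average. The calculation also gives a charge of 0.43 e on C3 and a charge of 0.12 e on C5.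

The question of height needs a convention: the level is B3LYP-D3/TZVP in the gas phase and the energies are given in electronic energy, unless something else is named; a barrier is counted from the reactant as the data set optimised it on its own. The RGD1 data set reports no path followed from this saddle point at a DFT level; it assigned the saddle point to this reaction with a trained classifier; the energies, at B3LYP-D3/TZVP, are the set's own, and the bond orders and charges are ours, at B3LYP-D3(BJ)/def2-SVP on the set's geometries. With that said, the calculation gives a barrier of 77.7 kcal/mol in electronic energy at B3LYP-D3/TZVP in the gas phase (above the reactant as the data set optimised it on its own). Between the two sides it gives a 3.5 kcal/mol reaction energy in electronic energy at B3LYP-D3/TZVP in the gas phase (between the molecules of the two sides, each as the data set optimised it on its own). For the way back it gives a reverse barrier of 74.2 kcal/mol in electronic energy at B3LYP-D3/TZVP in the gas phase (above the product as the data set optimised it on its own).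

Now the verdicts, item by item. On the height: the blind forecast of 58.0 kcal/mol for the barrier in electronic energy at B3LYP-D3/TZVP in the gas phase (above the reactant as the data set optimised it on its own) was 19.7 kcal/mol too low. On the forming bond at C5: the blind forecast of 2.05 Å for C5-O2 at the transition state was 0.09 Å too long, which counts as a hit. On the breaking bond at C5: the forecast of 2.05 Å for C5-O1 was 0.09 Å too long, which counts as a hit. On the position of the saddle point: the blind forecast that the transition state would be central holds: the saddle point is central.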